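In the step `[NH:2]=[CH2:6].N[CH2:4][CH2:3][OH:5]>>[O:5]=[CH2:3].N[CH2:4][CH2:6][NH2:2]`, an amino group sits on C4 of ethanolamine, the hydroxyl group O5-H5 sits on the neighbouring C3, and methanimine carries only hydrogens on the two atoms of its double bond C6-N2. By its class are meant the steps of two public data sets, computed anew, that share its pattern of bonds formed, broken and changed in order between the same elements. Ethanolamine is a two-carbon chain: C3 bears two hydrogens and the oxygen O5, C4 bears two hydrogens and the unlabelled amino nitrogen, and the C3-C4 bond joins the two carbons. In methanimine, C6 bears two hydrogens and N2 bears one hydrogen. The amino nitrogen stands outside the bond changes as drawn: it stays on C4 and keeps its own hydrogens. Two bonds break. The C3-C4 bond breaks, which detaches the C4 methylene and its amino group from C3, and the O5-H5 bond breaks, which frees H5 from the oxygen. Two bonds form. The new bond C4-C6 links the amino-bearing carbon to the imine carbon, and H5 passes to the imine nitrogen in the new bond H5-N2. Two further bonds change in order: C3-O5 rises to a double bond, and C6-N2 drops to a single bond. What is new in the products is the carbon-oxygen double bond of formaldehyde and, in ethylenediamine, a two-carbon chain in which C4 and C6 each bear a nitrogen. At the saddle point the reacting atoms form a ring of six atoms, running through C3, C4, C6, N2, H5 and O5 and back to C3. On geometries from B3LYP-D3(BJ)/def2-SVP throughout: electronic energies in the gas phase, with barriers from the separated molecules. This step's barrier is 65.8 kcal/mol at M06-2X/def2-TZVP and 66.8 kcal/mol at ωB97M-V/def2-TZVP: it moves by +1.0 kcal/mol. Over 130 steps of the class, computed alike, that change has a median of +0.6 kcal/mol; its middle eight tenths run from -0.6 kcal/mol to +1.4 kcal/mol: this step lies inside that span. For a next step of this class computed alike: add the class's median to the barrier at M06-2X/def2-TZVP and allow for 1.2 kcal/mol: in eight of ten or more of these steps the sum lay that near the barrier at ωB97M-V/def2-TZVP. For this step too the sum came within the allowance: 66.4 kcal/mol, 0.4 kcal/mol from its barrier at ωB97M-V/def2-TZVP; without the median added the miss is 1.0 kcal/mol; this step is itself among the 130 steps counted.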